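Start with what is drawn. The first partner, `C[C:9](=[O:8])[CH:2]=[C:3]=[O:10]`, carries an acetyl group next to a ketene: the oxygen O8 sits on C9, which bears a methyl group, C9 is joined to C2, and C2 is joined to the ketene carbon C3 with its oxygen O10. The second partner, `[CH:7]#[C:4]C`, is an alkyne whose C4 bears a methyl group and whose C7 bears only a hydrogen. In the product `C[c:9]1[cH:2][c:3](=[O:10])[c:4](C)[cH:7][o:8]1` a six-membered ring has closed. The new bonds are O8-C7 and C3-C4, and O10 stays outside the ring as a carbonyl oxygen.

The forecaster reasoned that the ketene carbon would be the most electrophilic site of the four-atom partner. It reasoned that the unsubstituted end of the alkyne would be the more nucleophilic one, so that the pairing drawn here would be the less favourable of the two. It thought that bending a linear alkyne should cost extra energy on the way up. A barrier somewhat above that of a well-paired case was therefore expected. For the reaction energy, the forecaster argued that trading pi bonds of a cumulene and an alkyne for two sigma bonds should release a great deal of energy, and that the conjugated ring with its ketone should add to this.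

Before any value, the convention: energies are given in electronic energy at ωB97M-V/def2-TZVP//B3LYP-D3(BJ)/def2-SVP in the gas phase, unless something else is named, and a barrier is counted from the separated molecules. For the climb to the saddle point the calculation finds a barrier of 25.0 kcal/mol in electronic energy above the separated molecules at ωB97M-V/def2-TZVP//B3LYP-D3(BJ)/def2-SVP in the gas phase. On this height, the blind forecast of 26.0 kcal/mol for the barrier in electronic energy above the separated molecules at ωB97M-V/def2-TZVP//B3LYP-D3(BJ)/def2-SVP in the gas phase lies 1.0 kcal/mol over the calculated value and counts as a hit. The blind forecast of -56.0 kcal/mol for the reaction energy in electronic energy between the separate, relaxed molecules of the two sides at ωB97M-V/def2-TZVP//B3LYP-D3(BJ)/def2-SVP in the gas phase lies 0.4 kcal/mol over the calculated value and counts as a hit.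

That first value is only one way of quoting this saddle point. Zero-point energy is the vibrational energy that a molecule keeps even in its lowest state. Once it is included, going from electronic energy to electronic energy with zero-point energy at B3LYP-D3(BJ)/def2-SVP in the gas phase raises the barrier, counted from the separated molecules, by 1.4 kcal/mol. As for the enthalpy, going from electronic energy to enthalpy at B3LYP-D3(BJ)/def2-SVP in the gas phase moves the barrier, counted from the separated molecules, by 0.8 kcal/mol, which counts as about the same. Next comes the free energy, where going from electronic energy to free energy (harmonic, 1 atm) at B3LYP-D3(BJ)/def2-SVP in the gas phase raises the barrier, counted from the separated molecules, by 12.3 kcal/mol. With the low modes treated differently, going from electronic energy to free energy (low modes after Grimme, 1 atm) at B3LYP-D3(BJ)/def2-SVP in the gas phase raises the barrier, counted from the separated molecules, by 12.9 kcal/mol. Changing the standard state as well leaves a barrier of 36.0 kcal/mol in free energy (low modes after Grimme, 1 M) above the separated molecules at ωB97M-V/def2-TZVP//B3LYP-D3(BJ)/def2-SVP in the gas phase.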